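What happens to the bonds when this pyrone ring and this alkyne react, and how high does the path climb?

Let us go through it patiently, starting at the reactant end with the two molecules as drawn: `O=c1o[cH:4][cH:1][cH:2][c:6]1C(F)(F)F.CC(=O)[C:5]#[CH:8]>>CC(=O)[C:5]1=[CH:8][C@:6]2(C(F)(F)F)C(=O)O[C@H:4]1[CH:1]=[CH:2]2`. As drawn, from left to right, this step is a Diels-Alder reaction of a 2-pyrone with an alkyne.

Read the ring partner atom by atom. Its ring is six-membered. Going round from the carbonyl carbon, you meet the ring oxygen and then the four carbons C4, C1, C2 and C6, and C6 is joined back to the carbonyl carbon. C4 stands next to the ring oxygen and carries a hydrogen. C6 carries the trifluoromethyl group. The alkyne is short: C8 is its end carbon and carries a hydrogen, while C5 carries the acetyl group.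

Now compare the two sides of the arrow. In the drawn product C6 is bonded to C8 and C4 to C5, so two bonds form: C6-C8 and C4-C5. The ring oxygen and the carbonyl carbon stay bonded to C4 and C6 and now span them as a bridge. The drawing also moves the multiple bonds: C2-C1 rises to a double bond, C1-C4 and C6-C2 drop to a single bond, and C8-C5 drops to a double bond.

The drawing leaves open the energies and distances along the way, and for those we turn to the calculation. Here barriers are counted from the complex of the two partners; unless something else is named they are given in electronic energy, in the gas phase, at B3LYP-D3(BJ)/def2-SVP. Also, charges are IAO charges and bond orders are Wiberg bond orders in the IAO basis.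

Keep your eye on the pairs C6 and C8, and C4 and C5. In the calculation, at 23% of the stretch of the path in which the bonds change the electronic energy at B3LYP-D3(BJ)/def2-SVP in the gas phase is 19.5 kcal/mol above the complex of the two partners, with C6-C8 at 2.48 Å (bond order 0.13), C4-C5 at 2.35 Å (0.15).

Where does the transition state lie? The transition state comes at 41% of the stretch of the path in which the bonds change.

How high is that point? The path carries a 23.0 kcal/mol barrier in electronic energy above the complex of the two partners at B3LYP-D3(BJ)/def2-SVP in the gas phase. A second calculation on the same structures puts it at a 25.2 kcal/mol barrier in electronic energy above the complex of the two partners at ωB97M-V/def2-TZVP//B3LYP-D3(BJ)/def2-SVP in the gas phase.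

How far have the bond changes come at that point? Judged by how far the bond changes have come at the transition state, 33% on average (under 40% early, over 60% late), the transition state is early; the per cent of the stretch says where it lies on the way, which is another measure.

The path runs in one stage.

Now return to C6-C8 and C4-C5, the two new bonds. At 98% of the stretch of the path in which the bonds change the electronic energy at B3LYP-D3(BJ)/def2-SVP in the gas phase is 16.7 kcal/mol below the complex of the two partners, with C6-C8 at 1.71 Å (bond order 0.90), C4-C5 at 1.55 Å (0.95).

At 98% of that stretch the path is not yet at its end: the energy there lies 17.1 kcal/mol above the minimum at the product end of the path. The calculation gives a reaction energy of -33.8 kcal/mol in electronic energy between the minima at the two ends of the path at B3LYP-D3(BJ)/def2-SVP in the gas phase.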